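Faced with `C/[CH:9]=[CH:3]\N.C[CH:6](O)[OH:1]>>C[C:6](O)=[O:1].C[CH2:9][CH2:3]N`, the forecaster reasoned that the amino group on C3 would push electron density toward C9. The drawing settles which atoms take part. Partner A is `C[CH:6](O)[OH:1]`, which bears H1, O1, C6 and H6, and partner B is `C/[CH:9]=[CH:3]\N`, which bears C3 and C9. H6 is bonded to C6 and H1 to O1, and C6 also carries a second hydroxyl group and a methyl group. C3 carries the amino group and C9 a methyl group. Two bonds form, H6-C3 and H1-C9, and two break, C6-H6 and O1-H1. C6-O1 rises to a double bond and C3-C9 drops to a single bond. The reacting atoms form a ring of six atoms at the transition state.

The forecaster expected C9 to be the natural site for the acidic H1 and C3 the natural site for the hydridic H6. It reasoned that the second hydroxyl group on C6 would make that carbon more willing to give up hydride. Breaking a carbon-hydrogen bond in a neutral molecule should be costly. Drawing two separate molecules into a tight ring of six atoms should add to that cost. The polar match of the partners should keep the barrier beneath what an unactivated alkene would demand. The forecaster concluded with a figure for the barrier that weighed these costs against that relief. The forecaster reasoned that an exothermic step with a carbon-hydrogen cleavage should reach a central transition state. It reasoned that the proton transfer to C9 should be somewhat more advanced than the hydride transfer to C3, since oxygen-hydrogen bonds should stretch more readily and C9 should be the more nucleophilic site. The forecaster guessed one length for each of the two forming bonds to go with this picture.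

The calculation takes these questions one at a time, and its energies need a convention. Here barriers are counted from the complex of the two partners; unless something else is named they are given in electronic energy, in the gas phase, at ωB97M-V/def2-TZVP//B3LYP-D3(BJ)/def2-SVP. The path runs in one stage, with a single imaginary frequency of 1006i cm-1. On the height of the climb, the barrier in electronic energy above the complex of the two partners in the gas phase, always with the saddle point and the minima on both sides as optimised at B3LYP-D3(BJ)/def2-SVP, comes to 34.8 kcal/mol at B3LYP-D3(BJ)/def2-SVP, 42.4 kcal/mol at M06-2X/def2-TZVP and 40.9 kcal/mol at ωB97M-V/def2-TZVP. The blind forecast of 31.0 kcal/mol for the barrier in electronic energy above the complex of the two partners at ωB97M-V/def2-TZVP//B3LYP-D3(BJ)/def2-SVP in the gas phase was 9.9 kcal/mol too low. The overall balance of the step is a reaction energy in electronic energy between the minima at the two ends of the path at ωB97M-V/def2-TZVP//B3LYP-D3(BJ)/def2-SVP in the gas phase that comes to -18.6 kcal/mol.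

Two further energies describe the encounter of the partners. The electronic distortion energy of partner A at B3LYP-D3(BJ)/def2-SVP in the gas phase, 59.8 kcal/mol, is larger than that of partner B, 14.6 kcal/mol. Against that distortion stands an electronic interaction energy of -51.3 kcal/mol between the two distorted partners at the transition state at B3LYP-D3(BJ)/def2-SVP in the gas phase.

The geometry comes next, beginning with the bond that H6 makes to the former alkene. The optimised structure has an H6-C3 distance of 1.63 Å at the transition state. The forecast of 1.45 Å for H6-C3 was 0.18 Å too short. At the other new bond the structure has an H1-C9 distance of 1.25 Å. The forecast of 1.40 Å for H1-C9 was 0.15 Å too long. For comparison, the same two bonds have an H6-C3 distance of 1.11 Å at the product end of the path and an H1-C9 distance of 1.10 Å. The bonds that break show a C6-H6 distance of 1.11 Å at the reactant end of the path and a C6-H6 distance of 1.21 Å at the transition state. The bond on oxygen shows an O1-H1 distance of 0.98 Å at the reactant end of the path and an O1-H1 distance of 1.37 Å at the transition state.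

The motion along the saddle point can be read from the imaginary mode. Of the stretching of the four forming and breaking bonds in the imaginary mode, O1-H1 makes up 41%, and of the stretching of the four forming and breaking bonds in the imaginary mode, H1-C9 makes up 31%.

Electronic structure is the remaining question, and a word on terms belongs here: by bond order is meant the Wiberg bond order in the IAO basis, by charge the IAO charge, at B3LYP-D3(BJ)/def2-SVP. Between the frontier orbitals of the partners, the gap from the HOMO of partner A to the LUMO of partner B at B3LYP-D3(BJ)/def2-SVP, 8.8 eV, is larger than the gap from the HOMO of partner B to the LUMO of partner A at B3LYP-D3(BJ)/def2-SVP, 6.7 eV. Partner B has given up 0.15 e of charge at the transition state, and partner A has taken up 0.15 e of charge at the transition state.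

How far has each bond come? The bond order of H1-C9 at the transition state, 0.57, is larger than that of H6-C3, 0.25, and the bond order of O1-H1 at the transition state, 0.32, is smaller than that of C6-H6, 0.67. H1-C9 has covered 59% of the way to its product bond order at the transition state, and O1-H1 has covered 60% of the way to its product bond order. H6-C3 has covered 27% of the way to its product bond order, and C6-H6 has covered 27% of the way to its product bond order. On average the four forming and breaking bonds stand at 43% of their change in bond order, with a synchronicity of 0.75 at the transition state. The blind forecast that the transition state would be central holds: the transition state is central.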